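In the drawn reactants, each reacting atom has its own neighbours. The first reactant, `Fc1ccc([C:7]#[N+:9][CH2-:8])cc1`, has C7 bonded to a fluorophenyl ring and to N9, with a formal positive charge on N9 and a formal negative charge on the methylene end C8. These three atoms make up a chain with N9 in the middle and a carbon at each end. The second reactant, `C/[CH:5]=[CH:6]\C=O`, has the double bond C5-C6, with a methyl group on C5 and a formyl group on C6. Each carbon of this double bond also bears one hydrogen.

The two ends of the chain can meet the two ends of the double bond in two ways. One way is the path called formyl-bearing carbon at substituted carbon, `Fc1ccc([C:7]#[N+:9][CH2-:8])cc1.C/[CH:5]=[CH:6]\C=O>>C[C@@H:5]1[CH2:8][N:9]=[C:7](c2ccc(F)cc2)[C@@H:6]1C=O`. Here C7-C6 forms and C8-C5 forms, and the formyl-bearing C6 ends up bonded to the aryl-bearing C7. The other way is the path called formyl-bearing carbon at unsubstituted carbon, `Fc1ccc([C:7]#[N+:9][CH2-:8])cc1.C/[CH:5]=[CH:6]\C=O>>C[C@H:5]1[C:7](c2ccc(F)cc2)=[N:9][CH2:8][C@H:6]1C=O`. Here C7-C5 forms and C8-C6 forms, and the formyl-bearing C6 ends up bonded to the methylene carbon C8. Both products as drawn are five-membered rings holding one nitrogen atom. In each of them C5-C6 drops to a single bond and C7-N9 drops from a triple to a double bond.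

The structures alone would invite a choice between these two pairings. The forecaster reasoned that C8 would be the nucleophilic end of the chain, with its filled orbital concentrated there, but this is probably mistaken, as the nucleophilic end of such a nitrile ylide is usually taken to be the aryl-bearing carbon, C7. The forecaster reasoned that the formyl group would draw electron density from the double bond and make C5 the electrophilic carbon with the largest empty-orbital lobe. The forecaster argued that the filled orbital of the chain meeting the empty orbital of the formyl compound would control the reaction, and, from that premise about C8, that the best overlap would pair C8 with C5. The forecaster pictured the small methylene end approaching the methyl-bearing C5 in that pairing. In the other pairing the aryl-bearing C7 would have to come in over the methyl group on C5. The forecaster expected that the pairing of C8 with C5 and C7 with C6 would have the lower barrier by a clear margin, with the orbital match as the main contributor.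

Unless something else is named, an energy here is an electronic energy at ωB97M-V/def2-TZVP on geometries from B3LYP-D3(BJ)/def2-SVP in the gas phase and a barrier is counted from the separated molecules. On the two barriers, the blind forecast that the formyl-bearing carbon at substituted carbon path would have the lower barrier does not hold: the barrier in electronic energy above the separated molecules at ωB97M-V/def2-TZVP//B3LYP-D3(BJ)/def2-SVP in the gas phase on the formyl-bearing carbon at substituted carbon path, 0.2 kcal/mol, and that on the formyl-bearing carbon at unsubstituted carbon path, 0.8 kcal/mol, are about the same.

The transition states come next. Both have the s-trans shape, with the oxygen of the formyl group on the side of its bond to C6 away from the double bond. Bond orders are Wiberg bond orders in the IAO basis and charges are IAO charges, at B3LYP-D3(BJ)/def2-SVP. C7-C6 stands at 15% of its change in bond order at the transition state of the formyl-bearing carbon at substituted carbon path, and C8-C5 stands at 26% of its change in bond order. On the rival route the new bonds join other pairs of atoms. C7-C5 stands at 27% of its change in bond order at the transition state of the formyl-bearing carbon at unsubstituted carbon path, and C8-C6 stands at 15% of its change in bond order. The transition state is early in both paths.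

Set side by side, the barrier in electronic energy above the separated molecules at ωB97M-V/def2-TZVP//B3LYP-D3(BJ)/def2-SVP in the gas phase of the formyl-bearing carbon at unsubstituted carbon path and that of the formyl-bearing carbon at substituted carbon path lie 0.6 kcal/mol apart, which counts as about the same. The formyl-bearing carbon at substituted carbon path and the formyl-bearing carbon at unsubstituted carbon path lie too close to name a winner.

The two ends of the chain can be compared directly between the saddle points. The charge on C7 at the transition state of the formyl-bearing carbon at unsubstituted carbon path, 0.04 e, is more negative than that at the transition state of the formyl-bearing carbon at substituted carbon path, 0.07 e, and the charge on C8 at the transition state of the formyl-bearing carbon at unsubstituted carbon path, -0.21 e, is more positive than that at the transition state of the formyl-bearing carbon at substituted carbon path, -0.25 e. The carbons of the double bond have their own values, and the calculation has C6 with a charge of -0.22 e at the transition state of the formyl-bearing carbon at substituted carbon path and C5 with a charge of -0.11 e. The rival saddle point shows C6 with a charge of -0.24 e at the transition state of the formyl-bearing carbon at unsubstituted carbon path and C5 with a charge of -0.09 e.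

The two products can be compared as well: the reaction energy in electronic energy between the separate, relaxed molecules of the two sides at ωB97M-V/def2-TZVP//B3LYP-D3(BJ)/def2-SVP in the gas phase on the formyl-bearing carbon at substituted carbon path, -75.3 kcal/mol, and that on the formyl-bearing carbon at unsubstituted carbon path, -74.8 kcal/mol, are about the same. Finally, the barrier in electronic energy above the separated molecules at B3LYP-D3(BJ)/def2-SVP in the gas phase on the formyl-bearing carbon at unsubstituted carbon path, -1.5 kcal/mol, is higher than that on the formyl-bearing carbon at substituted carbon path, -3.1 kcal/mol.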